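Look first at what sits on the reacting atoms in `CC(C)/[CH:1]=[S+:7]/[O-:9].CC(C)O[CH:3]=[CH2:2]>>CC(C)O[C@H:3]1[C@H:1](C(C)C)[S:7][O:9][CH2:2]1`. C1 carries an isopropyl group and one hydrogen, and it is double-bonded to S7. S7 has a formal plus charge and carries O9, which has a formal minus charge. On the alkene, C3 carries the isopropoxy group through its oxygen, and C2 is a bare methylene end. The step drawn here, read from left to right, is a 1,3-dipolar cycloaddition of a sulfine (a thiocarbonyl oxide) to an alkene. Two bonds form, C1-C3 and O9-C2. C1-S7 drops to a single bond, and so does C3-C2. The product ring holds five atoms: C3, C1, S7, O9 and C2. The isopropyl group stays on C1 and the isopropoxy group stays on C3. The transition state on this path is the exo one.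

How high is the climb to it, and how far down does the step lead? The forecaster reasoned that the sulfine would be a dipole of no special stability. The forecaster expected a good polarity match with the vinyl ether to ease the barrier somewhat. The forecaster expected the step to release energy because two strong new bonds should replace two pi bonds. It reasoned that the carbon-sulfur pi bond should be the weak one. It reasoned that the charge-separated dipole should be neutralised. The forecaster expected the weak sulfur-oxygen bond and the five-membered ring to keep the release from being extreme.

Now for the energies: what follows is electronic energy at ωB97M-V/def2-TZVP on geometries from B3LYP-D3(BJ)/def2-SVP in the gas phase wherever nothing else is named, with each barrier counted from the separated molecules. The calculation places the saddle point at a barrier in electronic energy above the separated molecules at ωB97M-V/def2-TZVP//B3LYP-D3(BJ)/def2-SVP in the gas phase that comes to 26.3 kcal/mol. The blind forecast of 16.0 kcal/mol for the barrier in electronic energy above the separated molecules at ωB97M-V/def2-TZVP//B3LYP-D3(BJ)/def2-SVP in the gas phase lies 10.3 kcal/mol under the calculated value.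

That figure is bare electronic energy, and other kinds of energy can be counted for the same saddle point. Zero-point energy is the vibrational energy that a molecule keeps even at absolute zero. With it counted, the saddle point stands at a barrier in electronic energy with zero-point energy above the separated molecules at ωB97M-V/def2-TZVP//B3LYP-D3(BJ)/def2-SVP in the gas phase that comes to 27.9 kcal/mol. Enthalpy comes next, with a barrier in enthalpy above the separated molecules at ωB97M-V/def2-TZVP//B3LYP-D3(BJ)/def2-SVP in the gas phase that comes to 27.2 kcal/mol. Free energy brings a barrier in free energy (harmonic, 1 atm) above the separated molecules at ωB97M-V/def2-TZVP//B3LYP-D3(BJ)/def2-SVP in the gas phase that comes to 41.4 kcal/mol. The low modes handled after Grimme bring a barrier in free energy (low modes after Grimme, 1 atm) above the separated molecules at ωB97M-V/def2-TZVP//B3LYP-D3(BJ)/def2-SVP in the gas phase that comes to 42.1 kcal/mol. Turning to the other standard state, the harmonic treatment comes with a barrier in free energy (harmonic, 1 M) above the separated molecules at ωB97M-V/def2-TZVP//B3LYP-D3(BJ)/def2-SVP in the gas phase that comes to 39.5 kcal/mol. The low modes after Grimme, on that same standard state, come with a barrier in free energy (low modes after Grimme, 1 M) above the separated molecules at ωB97M-V/def2-TZVP//B3LYP-D3(BJ)/def2-SVP in the gas phase that comes to 40.2 kcal/mol.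

The same geometries can also be read at other levels. With the saddle point and the minima on both sides kept as optimised at B3LYP-D3(BJ)/def2-SVP, the barrier in electronic energy above the separated molecules in the gas phase comes to 13.4 kcal/mol at B3LYP-D3(BJ)/def2-SVP, 22.7 kcal/mol at PBE0-D3(BJ)/def2-TZVP, 28.8 kcal/mol at ωB97X-D/def2-TZVP and 26.3 kcal/mol at ωB97M-V/def2-TZVP. Taking the geometry's own level as the start, going from B3LYP-D3(BJ)/def2-SVP to PBE0-D3(BJ)/def2-TZVP//B3LYP-D3(BJ)/def2-SVP, in electronic energy in the gas phase, raises the barrier, counted from the separated molecules, by 9.3 kcal/mol. On the same footing, going from B3LYP-D3(BJ)/def2-SVP to ωB97X-D/def2-TZVP//B3LYP-D3(BJ)/def2-SVP, in electronic energy in the gas phase, raises the barrier, counted from the separated molecules, by 15.4 kcal/mol.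

The step closes with a reaction energy in electronic energy between the minima at the two ends of the path at ωB97M-V/def2-TZVP//B3LYP-D3(BJ)/def2-SVP in the gas phase that comes to -25.1 kcal/mol. The geometry's own level has a reaction energy in electronic energy between the minima at the two ends of the path at B3LYP-D3(BJ)/def2-SVP in the gas phase that comes to -31.0 kcal/mol. The separated molecules show a reaction energy in electronic energy between the separate, relaxed molecules of the two sides at ωB97M-V/def2-TZVP//B3LYP-D3(BJ)/def2-SVP in the gas phase that comes to -31.1 kcal/mol. The blind forecast of -28.0 kcal/mol for the reaction energy in electronic energy between the separate, relaxed molecules of the two sides at ωB97M-V/def2-TZVP//B3LYP-D3(BJ)/def2-SVP in the gas phase lies 3.1 kcal/mol over the calculated value.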